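`C/[CH:9]=[CH:3]/[CH:1]=[CH2:2].COC(=O)[CH:7]=[CH2:8]`

Six carbon atoms, C2, C1, C3, C9, C8 and C7, make up the ring in which every bond of this step changes at the saddle point. Four of them come from the diene `[CH2:2]=[CH:1]/[CH:3]=[CH:9]/C`, which carries a methyl group on C9 and reacts in its s-cis form. The other two, C7 and C8, are the alkene carbons of `[CH2:8]=[CH:7]C(=O)OC`, with the ester group on C7. The labelled reaction is `C/[CH:9]=[CH:3]/[CH:1]=[CH2:2].COC(=O)[CH:7]=[CH2:8]>>COC(=O)[C@@H:7]1[CH2:2][CH:1]=[CH:3][C@H:9](C)[CH2:8]1`. Two bonds form: C2-C7 is a new bond, and C9-C8 is a new bond. Within the diene, C2-C1 drops to a single bond, C3-C9 drops to a single bond, and C1-C3 rises to a double bond. In the acrylate, C7-C8 drops to a single bond. The product `COC(=O)[C@@H]1CC=C[C@H](C)C1` is a cyclohexene in which the ester-bearing carbon and the methyl-bearing carbon are both stereocentres, and the approach treated here is the endo one.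

The saddle point and the minima on both sides were optimised at B3LYP-D3(BJ)/def2-SVP in the gas phase; the other levels enter as single points on those structures. How high is the barrier of this step, and by how much does the answer depend on the level named beside it? The convention comes first: barriers are counted from the separated molecules; unless something else is named they are given in electronic energy, in the gas phase, at B3LYP-D3(BJ)/def2-SVP.

The shifts are taken one level at a time, beginning from the level of the geometries. With the same basis set, going from B3LYP-D3(BJ)/def2-SVP to B3LYP/def2-SVP//B3LYP-D3(BJ)/def2-SVP, in electronic energy in the gas phase, raises the barrier, counted from the separated molecules, by 10.3 kcal/mol. For the next level, going from B3LYP-D3(BJ)/def2-SVP to PBE0-D3(BJ)/def2-SVP//B3LYP-D3(BJ)/def2-SVP, in electronic energy in the gas phase, lowers the barrier, counted from the separated molecules, by 1.8 kcal/mol. With the other basis set, going from B3LYP-D3(BJ)/def2-SVP to PBE0-D3(BJ)/def2-TZVP//B3LYP-D3(BJ)/def2-SVP, in electronic energy in the gas phase, moves the barrier, counted from the separated molecules, by 1.0 kcal/mol, which counts as about the same. Finally, going from B3LYP-D3(BJ)/def2-SVP to ωB97M-V/def2-TZVP//B3LYP-D3(BJ)/def2-SVP, in electronic energy in the gas phase, raises the barrier, counted from the separated molecules, by 6.4 kcal/mol.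

What, then, are the barriers themselves? The level of the geometries yields a barrier in electronic energy above the separated molecules at B3LYP-D3(BJ)/def2-SVP in the gas phase that comes to 10.9 kcal/mol. The single point next in the order has a barrier in electronic energy above the separated molecules at B3LYP/def2-SVP//B3LYP-D3(BJ)/def2-SVP in the gas phase that comes to 21.2 kcal/mol. Then comes a barrier in electronic energy above the separated molecules at PBE0-D3(BJ)/def2-SVP//B3LYP-D3(BJ)/def2-SVP in the gas phase that comes to 9.1 kcal/mol. The fourth entry is a barrier in electronic energy above the separated molecules at PBE0-D3(BJ)/def2-TZVP//B3LYP-D3(BJ)/def2-SVP in the gas phase that comes to 11.9 kcal/mol. The series closes with a barrier in electronic energy above the separated molecules at ωB97M-V/def2-TZVP//B3LYP-D3(BJ)/def2-SVP in the gas phase that comes to 17.3 kcal/mol.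

The reaction energies are a separate matter, and what is shown for them is again confined to these five levels and this one step. For the level of the geometries the calculation finds a reaction energy of -43.7 kcal/mol in electronic energy between the separate, relaxed molecules of the two sides at B3LYP-D3(BJ)/def2-SVP in the gas phase. The second entry is a reaction energy of -35.7 kcal/mol in electronic energy between the separate, relaxed molecules of the two sides at B3LYP/def2-SVP//B3LYP-D3(BJ)/def2-SVP in the gas phase. The third is a reaction energy of -53.8 kcal/mol in electronic energy between the separate, relaxed molecules of the two sides at PBE0-D3(BJ)/def2-SVP//B3LYP-D3(BJ)/def2-SVP in the gas phase. The fourth is a reaction energy of -47.9 kcal/mol in electronic energy between the separate, relaxed molecules of the two sides at PBE0-D3(BJ)/def2-TZVP//B3LYP-D3(BJ)/def2-SVP in the gas phase. The fifth is a reaction energy of -45.2 kcal/mol in electronic energy between the separate, relaxed molecules of the two sides at ωB97M-V/def2-TZVP//B3LYP-D3(BJ)/def2-SVP in the gas phase.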